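Student: For the step `[CH3:9][OH:1].C[C:2](C)=[N:5]c1c(F)c(F)c(F)c(F)c1F>>[CH2:9]=[O:1].C[CH:2](C)[NH:5]c1c(F)c(F)c(F)c(F)c1F`, how high is the barrier, and what does the transition state look like?

Tutor: The forecaster thought that H9 and H1 would move at once around one closed ring of atoms. It reasoned that no catalyst or metal would assist them.

The step drawn here, read from left to right, is an uncatalysed transfer of two hydrogens from an alcohol to an imine. Partner A is `[CH3:9][OH:1]`, which bears O1, H9, H1 and C9, and partner B is `C[C:2](C)=[N:5]c1c(F)c(F)c(F)c(F)c1F`, which bears C2 and N5.

Now read the drawings slowly, atom by atom. In partner A, C9 carries three hydrogens, H9 among them, and O1 carries H1. In partner B, C2 carries two methyl groups and a double bond to N5, and N5 carries a pentafluorophenyl ring. No atom in either drawing has a formal charge. Two bonds form, H9-C2 and H1-N5, and two break, H9-C9 and O1-H1. C9-O1 rises to a double bond, and C2-N5 drops to a single bond. The products as drawn are `C=O` and `CC(C)Nc1c(F)c(F)c(F)c(F)c1F`.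

Next, the groups. To the forecaster they would pull in opposite directions. The forecaster reasoned that the pentafluorophenyl ring would draw electrons away from the imine. It expected C2 to take H9 more readily as a result. It also expected N5 to be a weak base that would take H1 only reluctantly. The forecaster thought the two methyl groups on C2 would push electrons toward that carbon and work against the arrival of H9. It judged that partner A would be a poor hydride donor. It expected the step to be close to thermoneutral or modestly uphill. The forecaster reasoned that the whole cost of breaking both bonds would have to be paid inside the ring. It guessed a number for the barrier from all of this.

The same reasoning went on to the transition state. The forecaster reasoned that a roughly thermoneutral step with both hydrogens moving at once should have its transition state near the middle of the path. It expected the hydride to be the harder part and to trail slightly. It guessed that H9-C9 would be moderately stretched and that H1-N5 would be somewhat shorter than a stretched bond. It pictured a central transition state.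

Let us now leave the forecast and go through the calculation one item at a time. Take the shape of the path: the path runs in one stage. The saddle point has a single imaginary frequency of 1148i cm-1. Of the stretching of the four forming and breaking bonds in the imaginary mode, O1-H1 makes up 32%, and of the stretching of the four forming and breaking bonds in the imaginary mode, H9-C2 makes up 28%.

You asked about the height of the climb, and one convention comes with it: unless something else is named, an energy here is an electronic energy at PBE0-D3(BJ)/def2-TZVP on geometries from B3LYP-D3(BJ)/def2-SVP in the gas phase, and a barrier is counted from the complex of the two partners. With the saddle point and the minima on both sides kept as optimised at B3LYP-D3(BJ)/def2-SVP, the barrier in electronic energy above the complex of the two partners in the gas phase comes to 36.6 kcal/mol at B3LYP-D3(BJ)/def2-SVP, 41.2 kcal/mol at B3LYP/6-31G(d), 41.8 kcal/mol at ωB97X-D/6-311+G(d,p), 41.6 kcal/mol at ωB97X-D/def2-TZVP and 36.4 kcal/mol at PBE0-D3(BJ)/def2-TZVP. The blind forecast of 38.0 kcal/mol for the barrier in electronic energy above the complex of the two partners at PBE0-D3(BJ)/def2-TZVP//B3LYP-D3(BJ)/def2-SVP in the gas phase lies 1.6 kcal/mol over the calculated value and counts as a hit. The step as drawn has a reaction energy of 8.2 kcal/mol in electronic energy between the minima at the two ends of the path at PBE0-D3(BJ)/def2-TZVP//B3LYP-D3(BJ)/def2-SVP in the gas phase.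

Now to the bonds at the top of the climb, one at a time. The breaking bond on C9 runs from an H9-C9 distance of 1.11 Å at the reactant end of the path to an H9-C9 distance of 1.28 Å at the transition state. The forecast of 1.40 Å for H9-C9 is 0.12 Å longer than the calculated value. For the bond to nitrogen, the optimised path has an H1-N5 distance of 1.02 Å at the product end of the path and an H1-N5 distance of 1.15 Å at the transition state. The forecast of 1.35 Å for H1-N5 is 0.20 Å longer than the calculated value. The two remaining bonds stand at an H9-C2 distance of 1.49 Å and an O1-H1 distance of 1.36 Å.

Lengths are one measure, and two others help with your second question: by bond order is meant the Wiberg bond order in the IAO basis, by charge the IAO charge, at B3LYP-D3(BJ)/def2-SVP. Start with the charges. Atom C9 goes from a charge of -0.16 e on C9 at the reactant end of the path to a charge of -0.02 e on C9 at the transition state. Between the two molecules, the computed structure has a net charge of 0.01 e on partner A at the transition state and a net charge of -0.01 e on partner B at the transition state.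

Then the bond orders. The bond order of H1-N5 at the transition state, 0.59, is larger than that of H9-C2, 0.35, and the bond order of H9-C9 at the transition state, 0.57, is larger than that of O1-H1, 0.29. Set against the two ends of the path, H1-N5 has covered 65% of the way to its product bond order at the transition state, and O1-H1 has covered 65% of the way to its product bond order. Likewise, H9-C2 has covered 37% of the way to its product bond order, and H9-C9 has covered 40% of the way to its product bond order. On average the four forming and breaking bonds stand at 52% of their change in bond order. On the position of the saddle point: the blind forecast that the transition state would be central holds: the saddle point is central.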